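In the reactant `CC(=O)c1ccc([C@@:7]2(C(F)(F)F)[CH2:5][C:9](=O)[O:6]2)cc1`, C7 carries a trifluoromethyl group and a benzene ring, and that benzene ring bears an acetyl group para to C7; next to C7 stands the methylene carbon C5, and beyond C5 the carbonyl carbon C9. The reaction as drawn is `CC(=O)c1ccc([C@@:7]2(C(F)(F)F)[CH2:5][C:9](=O)[O:6]2)cc1>>CC(=O)c1ccc([C:7](C(F)(F)F)=[O:6])cc1.O=[C:9]=[CH2:5]`. The step drawn here, read from left to right, is a [2+2] cycloreversion of a beta-lactone to a ketene and a carbonyl compound.

The reactant holds a four-membered ring made of C7, C5, C9 and O6. C5 links C7 to C9 and keeps its two hydrogens, while O6 closes the ring between C9 and C7. C9 bears an exocyclic oxygen as well as the ring oxygen O6, so C9 is the carbonyl carbon of a cyclic ester. C7 has four different substituents, namely the benzene ring, the trifluoromethyl group, O6 and C5, and it is drawn as a stereocentre. The acetyl group is attached to the benzene ring alone and shares no bond with the four ring atoms. None of the bonds of the acetyl group, the benzene ring or the trifluoromethyl group changes.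

Two bonds break, C5-C7 and O6-C9, and they stand opposite each other in the ring. One molecule thus gives two. C7-O6 rises to a double bond, and C7, now a ketone carbon and no longer a stereocentre, bears the trifluoromethyl group and the benzene ring. C5-C9 rises to a double bond as well, and C9 bears its exocyclic oxygen in the ketene.

Barriers from the reactant at its lowest located minimum, in electronic energy, in the gas phase, on geometries optimised at B3LYP-D3(BJ)/def2-SVP. The barrier of this step: 57.9 kcal/mol at M06-2X/def2-TZVP; 58.6 kcal/mol at ωB97M-V/def2-TZVP; the move, +0.7 kcal/mol. Of its class 161 steps are computed alike: for them that move has a median of +0.7 kcal/mol, and eight of ten lie between +0.1 kcal/mol and +1.6 kcal/mol: this step lies inside that span. Add the class's median to a barrier at M06-2X/def2-TZVP: in eight of ten or more of these steps the sum lay within 0.9 kcal/mol of the barrier at ωB97M-V/def2-TZVP; on a next step of the class allow for as much. For this step the sum is 58.6 kcal/mol and the barrier at ωB97M-V/def2-TZVP 58.6 kcal/mol: 0.0 kcal/mol apart, within the allowance.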